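A: The forecaster saw no number of the calculation; it saw the drawn structures, the bonds that change, the level and the medium.

B: Then start with the drawing.

A: As drawn, the step is `O=[C:4]1[CH:2]=[C:9](c2ccccn2)[C@@H:3]1Cl>>O=[C:4]=[CH:2]/[C:9](c1ccccn1)=[CH:3]\Cl`.

B: What can anyone read off that?

A: The ring has four atoms. C4 carries the carbonyl oxygen, C2 and C9 share the ring double bond, C9 carries the pyridyl group and C3 carries the chlorine. C4-C3 breaks, C4-C2 and C9-C3 each rise to a double bond, and C2-C9 drops to a single bond. In the product, C4 stands between the oxygen and C2.

As drawn, from left to right, this step is an electrocyclic ring opening of a cyclobutenone to a vinylketene.

B: Where did the forecaster look for the barrier?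

A: The forecaster reasoned that the cost would come from partial loss of the C4-C3 bonding before the new pi system is built. The forecaster argued that the chlorine lone pairs could donate into the developing pi system and weaken C4-C3.

B: And the pyridyl group on C9?

A: The forecaster reasoned that partial conjugation in the transition state would pull the barrier down a little further. Both groups were expected to bring the barrier under that of the bare ring.

B: What picture of the transition state did it draw?

A: The forecaster expected C4-C3 to be stretched well past a single bond and to stay well short of its separation in the open vinylketene. That would put the transition state midway along the coordinate, so it should be central.

B: How high is the climb?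

A: For every energy from here on, barriers are counted from the minimum at the reactant end of the path; unless something else is named they are given in free energy (low modes after Grimme, 1 atm), in the gas phase, at B3LYP-D3(BJ)/def2-SVP. The calculation arrives at a barrier in free energy (low modes after Grimme, 1 atm) above the minimum at the reactant end of the path at B3LYP-D3(BJ)/def2-SVP in the gas phase that comes to 30.0 kcal/mol. The blind forecast of 27.0 kcal/mol for the barrier in free energy (low modes after Grimme, 1 atm) above the minimum at the reactant end of the path at B3LYP-D3(BJ)/def2-SVP in the gas phase came out 3.0 kcal/mol too low. For the step as a whole it has a -5.7 kcal/mol reaction energy in free energy (low modes after Grimme, 1 atm) between the minima at the two ends of the path at B3LYP-D3(BJ)/def2-SVP in the gas phase.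

B: And the breaking bond itself?

A: The optimised structures show C4-C3 at 1.57 Å at the reactant end of the path and C4-C3 at 2.13 Å at the transition state. The forecast of 2.10 Å for C4-C3 came out 0.03 Å too short, which counts as a hit. For what comes next, the charges are IAO charges and the bond orders are of Wiberg's kind, in the IAO basis.

B: What do the two ends of the breaking bond carry?

A: The calculation assigns a charge of 0.37 e on C4 at the reactant end of the path and a charge of -0.14 e on C3. The same two atoms carry a charge of 0.41 e on C4 at the transition state and a charge of -0.23 e on C3.

B: How far have the bonds come at the saddle point?

A: Around the ring the computed structure has C4-C3 with a bond order of 0.40 and C4-C2 with a bond order of 1.34. Alongside stand C9-C3 with a bond order of 1.28 and C2-C9 with a bond order of 1.35. C4-C3 has made 59% of its change in bond order.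

B: And the shape of the path?

A: Along the path the bonds change in one stage. As to where the saddle point lies, the blind forecast that the transition state would be central holds: the saddle point is central.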